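Question: for the addition of `CC[C:1](C)=[N+:5]=[N-:7]` to `[CH:4]#[C:8]Cl`, which gives `CC[C@]1(C)N=NC=C1Cl`, what does the barrier amount to, and in which ways can it be quoted?

Two new bonds are needed: C1-C8 forms and N7-C4 forms. No bond breaks. C8-C4, drawn triple in the alkyne, drops to a double bond, and C1-N5, drawn double in the diazo compound, drops to a single bond. C1 carries a methyl and an ethyl group, C8 carries the chlorine, and C4 carries a hydrogen. The reacting atoms form a ring of five atoms at the transition state. How high does this one saddle point lie, and how does the answer depend on the kind of energy, the level and the medium?

A convention comes before any value: barriers are counted from the separated molecules; unless something else is named they are given in electronic energy, in the gas phase, at ωB97M-V/def2-TZVP//B3LYP-D3(BJ)/def2-SVP. Under it the saddle point has a barrier of 9.4 kcal/mol in electronic energy above the separated molecules at ωB97M-V/def2-TZVP//B3LYP-D3(BJ)/def2-SVP in the gas phase.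

Now the kind of energy, one correction at a time. With vibrational ground-state energy included, going from electronic energy to electronic energy with zero-point energy at B3LYP-D3(BJ)/def2-SVP in the gas phase moves the barrier, counted from the separated molecules, by 0.9 kcal/mol, which counts as about the same. For the thermal step, going from electronic energy to enthalpy at B3LYP-D3(BJ)/def2-SVP in the gas phase moves the barrier, counted from the separated molecules, by 0.2 kcal/mol, which counts as about the same. For the next step, going from electronic energy to free energy (harmonic, 1 atm) at B3LYP-D3(BJ)/def2-SVP in the gas phase raises the barrier, counted from the separated molecules, by 12.6 kcal/mol. The result is a barrier of 22.0 kcal/mol in free energy (harmonic, 1 atm) above the separated molecules at ωB97M-V/def2-TZVP//B3LYP-D3(BJ)/def2-SVP in the gas phase. What does the handling of soft vibrations change? In the treatment after Grimme, the entropy of each vibration is placed between that of a harmonic oscillator and that of a free rotor, closer to the rotor the softer the vibration, while zero-point energy and enthalpy stay harmonic. The calculation then gives a barrier of 22.0 kcal/mol in free energy (low modes after Grimme, 1 atm) above the separated molecules at ωB97M-V/def2-TZVP//B3LYP-D3(BJ)/def2-SVP in the gas phase. With the other standard state it yields a barrier of 20.1 kcal/mol in free energy (low modes after Grimme, 1 M) above the separated molecules at ωB97M-V/def2-TZVP//B3LYP-D3(BJ)/def2-SVP in the gas phase.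

Next the level of theory, on unchanged geometries: with the saddle point and the minima on both sides kept as optimised at B3LYP-D3(BJ)/def2-SVP, the barrier in electronic energy above the separated molecules in the gas phase comes to 5.7 kcal/mol at B3LYP-D3(BJ)/def2-SVP, 8.4 kcal/mol at B3LYP-D3(BJ)/def2-TZVP, 7.9 kcal/mol at PBE0-D3(BJ)/def2-TZVP, 9.2 kcal/mol at ωB97X-D/def2-SVP and 9.4 kcal/mol at ωB97M-V/def2-TZVP. Against the level of the geometry itself, in electronic energy in the gas phase, the change from B3LYP-D3(BJ)/def2-SVP to B3LYP-D3(BJ)/def2-TZVP//B3LYP-D3(BJ)/def2-SVP raises the barrier, counted from the separated molecules, by 2.7 kcal/mol. With another functional, in electronic energy in the gas phase, the change from B3LYP-D3(BJ)/def2-SVP to PBE0-D3(BJ)/def2-TZVP//B3LYP-D3(BJ)/def2-SVP raises the barrier, counted from the separated molecules, by 2.1 kcal/mol. Finally among the levels, in electronic energy in the gas phase, the change from B3LYP-D3(BJ)/def2-SVP to ωB97X-D/def2-SVP//B3LYP-D3(BJ)/def2-SVP raises the barrier, counted from the separated molecules, by 3.4 kcal/mol.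

The medium remains. For acetonitrile, going from the gas phase to a conductor-like polarizable continuum model of acetonitrile at B3LYP-D3(BJ)/def2-SVP, in electronic energy, raises the barrier, counted from the separated molecules, by 1.1 kcal/mol, while going from the gas phase to the SMD (solvation model based on density) continuum model of acetonitrile at B3LYP-D3(BJ)/def2-SVP, in electronic energy, moves the barrier, counted from the separated molecules, by 0.3 kcal/mol, which counts as about the same. For toluene, going from the gas phase to a conductor-like polarizable continuum model of toluene at B3LYP-D3(BJ)/def2-SVP, in electronic energy, moves the barrier, counted from the separated molecules, by 0.6 kcal/mol, which counts as about the same, and going from the gas phase to the SMD (solvation model based on density) continuum model of toluene at B3LYP-D3(BJ)/def2-SVP, in electronic energy, moves the barrier, counted from the separated molecules, by 0.3 kcal/mol, which counts as about the same.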